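What sits on the reacting atoms of this step, `Brc1ccc([C:7]2=[CH:4][CH:8]=[CH:1][CH2:9][S:5]2)cc1>>Brc1ccc([C:7](/[CH:4]=[CH:8]\[CH:1]=[CH2:9])=[S:5])cc1`? You find a methylene carbon at C9, with its two hydrogens, and S5, the other end of the bond at stake, bears no substituent. Right next to S5 stands C7, and C7 carries a para-bromophenyl group, the one substituent on the ring. As drawn, from left to right, this step is a six-electron ring opening of a 2H-thiopyran, in which the bond from sulfur to the saturated ring carbon breaks, to an open-chain thiocarbonyl compound with a cis middle double bond. What does the left side hold? You have a six-membered ring of five carbons and one sulfur, and its two carbon-carbon double bonds are joined through one single bond. Which bond is gone on the right? S5-C9 breaks, and the ring is open. Which bond is new? You can search the right side for a pair of atoms joined there and unjoined on the left, and you will find none; every other change is one of bond order. Start at sulfur: S5-C7 rises to a double bond, and that is the thiocarbonyl group of the product. Now walk along the chain. C4-C7 drops to a single bond, while C8-C4 rises to a double bond. C1-C8 drops to a single bond, and C9-C1 rises to a double bond. Where does the chain end? At C9, as a terminal methylene group, and S5 now has C7 as its one neighbour.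

The geometries, the harmonic frequencies and the energies all come from one level, B3LYP-D3(BJ)/def2-SVP in the gas phase; both reaction energies are taken between the reactant and the product, each at its lowest located minimum, the reactant side's energy being taken off the product side's; in this class one molecule becomes another; 298.15 K, every species an ideal gas at 1 atm. This step's reaction energy: 13.9 kcal/mol in electronic energy, 11.8 kcal/mol in free energy; the correction is -2.1 kcal/mol. The entropy term alone comes to -1.8 kcal/mol: as many molecules leave as entered, and what changes is mostly vibration; the remaining -0.3 kcal/mol of the correction comes from zero-point energy and thermal enthalpy. Across all classes, over 14,077 computed steps in which one molecule becomes another (none larger than 26 non-hydrogen atoms), the corrections have their median at 0.0 kcal/mol; -1.7 kcal/mol to +2.8 kcal/mol holds four in five; without a class to go by, the estimate is the electronic reaction energy itself, give or take 2.8 kcal/mol. The 290 steps counted for this class have their median correction at -2.8 kcal/mol, and four in five of the corrections lie between -3.5 kcal/mol and -2.0 kcal/mol; this step lies inside that range. The class's rule gives a further step's reaction energy in free energy as its electronic reaction energy less 2.8 kcal/mol, give or take 0.8 kcal/mol (how far that range reaches from its median); what the margin covers is the correction's spread, not the error of a reaction energy. This step by the coarser rule: 13.9 kcal/mol unchanged, against 11.8 kcal/mol from the calculation, a gap of 2.1 kcal/mol, inside that rule's margin of 2.8 kcal/mol. With the class's median instead, 13.9 kcal/mol less 2.8 kcal/mol makes 11.1 kcal/mol, 0.7 kcal/mol away from the computed 11.8 kcal/mol, inside the class's margin of 0.8 kcal/mol; the nearer estimate is the class's.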